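Four bonds go on the board: in `Cc1cc(C)c[n:9]c1.C1CC1[C:6](=[O:5])[O:2][OH:7]>>Cc1cc(C)c[n+:9]([O-:7])c1.C1CC1[C:6]([OH:5])=[O:2]`, N9-O7 and H7-O5 have to form, and O7-H7 and O7-O2 have to break.

As drawn, from left to right, this step is an oxidation of a pyridine at nitrogen to its N-oxide by a peracid.

Let us read the two partners slowly. N9 is a ring atom of a six-membered ring that carries two methyl groups, and it has no bond to oxygen on the left-hand side. On the other partner, C6 bears a three-membered carbon ring, a double bond to O5 and a single bond to O2, and O2 continues to O7, which holds H7. On the right, O7 stands on N9 with a formal negative charge against the formal positive charge of N9, and the former H7 stands on O5. In the drawing, C6-O5 drops to a single bond and O2-C6 rises to a double bond.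

We locate the saddle point and the minima on both sides by optimisation at B3LYP-D3(BJ)/def2-SVP in gas phase, and every other level is a single point on those geometries. How high does the saddle point stand above the separated molecules? How far does that figure differ from one level to the next? And what do the two sides of the step give at each level?

What follows is electronic energy at B3LYP-D3(BJ)/def2-SVP in the gas phase, with each barrier counted from the separated molecules, wherever nothing else is named. At the level of the geometries, the calculation gives a barrier that comes to 10.8 kcal/mol in electronic energy above the separated molecules at B3LYP-D3(BJ)/def2-SVP in the gas phase. Swapping the basis set alone, we write down a barrier that comes to 10.8 kcal/mol in electronic energy above the separated molecules at B3LYP-D3(BJ)/6-31G(d)//B3LYP-D3(BJ)/def2-SVP in the gas phase. Swapping the functional alone brings us to a barrier that comes to 14.3 kcal/mol in electronic energy above the separated molecules at PBE0-D3(BJ)/def2-SVP//B3LYP-D3(BJ)/def2-SVP in the gas phase. The next entry on the board is a barrier that comes to 24.0 kcal/mol in electronic energy above the separated molecules at M06-2X/6-31G(d)//B3LYP-D3(BJ)/def2-SVP in the gas phase. One name remains, and it comes with two basis sets. With the first of them we have a barrier that comes to 18.3 kcal/mol in electronic energy above the separated molecules at ωB97X-D/6-311+G(d,p)//B3LYP-D3(BJ)/def2-SVP in the gas phase. With the second we have a barrier that comes to 21.1 kcal/mol in electronic energy above the separated molecules at ωB97X-D/def2-TZVP//B3LYP-D3(BJ)/def2-SVP in the gas phase.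

Now the two sides of the step, in the same order. We begin with a reaction energy that comes to -26.2 kcal/mol in electronic energy between the separate, relaxed molecules of the two sides at B3LYP-D3(BJ)/def2-SVP in the gas phase. The swap of basis set gives a reaction energy that comes to -22.9 kcal/mol in electronic energy between the separate, relaxed molecules of the two sides at B3LYP-D3(BJ)/6-31G(d)//B3LYP-D3(BJ)/def2-SVP in the gas phase. The swap of functional gives a reaction energy that comes to -28.0 kcal/mol in electronic energy between the separate, relaxed molecules of the two sides at PBE0-D3(BJ)/def2-SVP//B3LYP-D3(BJ)/def2-SVP in the gas phase. Next on the board stands a reaction energy that comes to -21.8 kcal/mol in electronic energy between the separate, relaxed molecules of the two sides at M06-2X/6-31G(d)//B3LYP-D3(BJ)/def2-SVP in the gas phase. The remaining pair consists of a reaction energy that comes to -26.8 kcal/mol in electronic energy between the separate, relaxed molecules of the two sides at ωB97X-D/6-311+G(d,p)//B3LYP-D3(BJ)/def2-SVP in the gas phase. Its partner entry is a reaction energy that comes to -25.6 kcal/mol in electronic energy between the separate, relaxed molecules of the two sides at ωB97X-D/def2-TZVP//B3LYP-D3(BJ)/def2-SVP in the gas phase.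

We go back to the barriers and hold each entry against the one we began with, again in the same order. With the basis set swapped, set against B3LYP-D3(BJ)/def2-SVP, B3LYP-D3(BJ)/6-31G(d)//B3LYP-D3(BJ)/def2-SVP moves the barrier, counted from the separated molecules, by 0.0 kcal/mol: the two values count as about the same; both barriers are in electronic energy in the gas phase. With the functional swapped, set against B3LYP-D3(BJ)/def2-SVP, PBE0-D3(BJ)/def2-SVP//B3LYP-D3(BJ)/def2-SVP raises the barrier, counted from the separated molecules, by 3.5 kcal/mol; both barriers are in electronic energy in the gas phase. For the next entry, set against B3LYP-D3(BJ)/def2-SVP, M06-2X/6-31G(d)//B3LYP-D3(BJ)/def2-SVP raises the barrier, counted from the separated molecules, by 13.2 kcal/mol; both barriers are in electronic energy in the gas phase. Then comes the remaining pair, and set against B3LYP-D3(BJ)/def2-SVP, ωB97X-D/6-311+G(d,p)//B3LYP-D3(BJ)/def2-SVP raises the barrier, counted from the separated molecules, by 7.5 kcal/mol; both barriers are in electronic energy in the gas phase. Finally, set against B3LYP-D3(BJ)/def2-SVP, ωB97X-D/def2-TZVP//B3LYP-D3(BJ)/def2-SVP raises the barrier, counted from the separated molecules, by 10.3 kcal/mol; both barriers are in electronic energy in the gas phase.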